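Notes to self on the ethylene insertion. What the forecaster could see: the two drawn reactants, the drawn product, the list of bonds that change, and the method that was going to be used. What it could not see: any energy, any length, any bond order from the calculation. The whole reaction is `[CH2:1]=[CH2:5].[H]/N=N\[C:6](=O)[CH2:4]C>>[H]/N=N\[C:6](=O)[CH2:5][CH2:1][CH2:4]C`. To fix names, partner A is `[H]/N=N\[C:6](=O)[CH2:4]C`, which bears C4 and C6, and partner B is `[CH2:1]=[CH2:5]`, which bears C1 and C5.

Reading the drawing only. C6 is the carbonyl carbon and also carries the diazenyl nitrogen. C4 is the methylene next to it, with a methyl group on its other side. The bond C4-C6 breaks. The bond C5-C6 forms and the bond C1-C4 forms, so the two ethylene carbons end up sitting in the chain between the carbonyl carbon and the old methylene. The reacting atoms C1, C5, C6 and C4 make a ring of four atoms at the saddle point. No metal, no catalyst, nothing else drawn.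

Now the forecaster's reasoning, shortened. The forecaster reasoned that a thermal four-centre exchange of this kind is orbitally disfavoured, so the barrier should be very high. It reasoned that the carbonyl and the diazenyl group would make the acyl carbon electrophilic. The forecaster pictured the electron pair of the breaking bond drifting toward the methylene carbon, while the alkene end would attack the acyl carbon. That polarisation was expected to trim the barrier somewhat, but the forecaster thought the cost of stretching a carbon-carbon single bond would remain the main term. On geometry, the forecaster expected both new bonds to be still long at the saddle point. The bond to the acyl carbon should be the shorter of the two, since the forecaster thought polarisation would start the bonding there. The forecaster judged the bond orders to be roughly exchanged midway, so the transition state should be central.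

On to the computed structure, geometry before energy. At the acyl carbon the optimised saddle point has a C5-C6 distance of 1.63 Å at the transition state, to be set beside a C5-C6 distance of 1.49 Å at the product end of the path. The blind forecast of 2.15 Å for C5-C6 at the transition state came out 0.52 Å too long. At the other end of the ethylene unit I find a C1-C4 distance of 2.28 Å, and the chain ends with a C1-C4 distance of 1.53 Å at the product end of the path. For this second contact, the blind forecast of 2.30 Å for C1-C4 at the transition state came out 0.02 Å too long, which counts as a hit. The old bond starts from a C4-C6 distance of 1.49 Å at the reactant end of the path and the saddle point shows a C4-C6 distance of 1.86 Å at the transition state.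

Convention for what comes next: by bond order is meant the Wiberg bond order in the IAO basis, by charge the IAO charge, at B3LYP-D3(BJ)/def2-SVP. Going bond by bond, C5-C6 stands at 73% of its change in bond order at the transition state, and C1-C4 stands at 25% of its change in bond order. For the bond being given up, C4-C6 stands at 43% of its change in bond order. The ethylene double bond itself is left with a C5-C1 bond order of 1.18. Averaging is done for me: on average the three forming and breaking bonds stand at 47% of their change in bond order. Where the saddle point sits on the path: the blind forecast that the transition state would be central holds: the transition state is central.

Who pays for what is the next question. Energy convention: what follows is electronic energy at ωB97M-V/def2-TZVP on geometries from B3LYP-D3(BJ)/def2-SVP in the gas phase wherever nothing else is named, with each barrier counted from the separated molecules. The split into distortion and interaction is available at the geometry level, where the 62.3 kcal/mol of electronic energy to distort partner A, the 12.4 kcal/mol of electronic energy to distort partner B and the electronic interaction energy of -10.5 kcal/mol between them add up to the barrier of 64.2 kcal/mol in electronic energy above the separated molecules at B3LYP-D3(BJ)/def2-SVP in the gas phase. Side by side, the electronic distortion energy of partner B at B3LYP-D3(BJ)/def2-SVP in the gas phase, 12.4 kcal/mol, is smaller than that of partner A, 62.3 kcal/mol. As for electron flow between the fragments, partner A has taken up 0.30 e of charge at the transition state. The frontier orbitals are worth a line too: the gap from the HOMO of partner B to the LUMO of partner A at B3LYP-D3(BJ)/def2-SVP, 4.8 eV, is smaller than the gap from the HOMO of partner A to the LUMO of partner B at B3LYP-D3(BJ)/def2-SVP, 6.9 eV.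

Finally the height of the step itself. The single-point energy on that geometry comes to a 68.2 kcal/mol barrier in electronic energy above the separated molecules at ωB97M-V/def2-TZVP//B3LYP-D3(BJ)/def2-SVP in the gas phase. Against that number, the blind forecast of 64.0 kcal/mol for the barrier in electronic energy above the separated molecules at ωB97M-V/def2-TZVP//B3LYP-D3(BJ)/def2-SVP in the gas phase came out 4.2 kcal/mol too low.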